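How high is the barrier of this step, and how far does that number depend on the level of theory?

Let us begin with the drawing: `CC(=O)[CH:3]=[N+:5]=[N-:2].c1cncc(C[C:4]#[CH:8])c1>>CC(=O)[C@H:3]1[N:5]=[N:2][C:4](Cc2cccnc2)=[CH:8]1`. On the left, C3 carries a hydrogen atom and a carbonyl group with a methyl group on it, and C3 is bonded to N5, which is bonded to the end nitrogen N2. In the second molecule, C4 carries a methylene group that links it to a pyridine ring, and C8 at the end of the triple bond carries a hydrogen atom. Now read across the arrow. Two bonds form, C3-C8 and N2-C4, and the product has a ring of five atoms. C3-N5 drops to a single bond, and the triple bond C8-C4 drops to a double bond. The step drawn here, read from left to right, is a 1,3-dipolar cycloaddition of a diazo compound to an alkyne.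

The saddle point and the minima on both sides were optimised at B3LYP-D3(BJ)/def2-SVP. At the saddle point the reacting atoms form a ring of five atoms, and the carbonyl group on C3 is s-trans. Every other level here is a single point on those structures. That leaves three questions. How high is the barrier at the geometry's own level? What do the other levels give? How far does each value lie from the first?

For the energies, unless something else is named, an energy here is an electronic energy at B3LYP-D3(BJ)/def2-SVP in the gas phase and a barrier is counted from the separated molecules. The climb to the saddle point comes out as a 13.0 kcal/mol barrier above the separated molecules, in electronic energy at B3LYP-D3(BJ)/def2-SVP in the gas phase.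

Two of the other levels differ from the geometry's own in basis set alone. The first of them gives an 11.1 kcal/mol barrier above the separated molecules, in electronic energy at B3LYP-D3(BJ)/6-31G(d)//B3LYP-D3(BJ)/def2-SVP in the gas phase. The second gives a 16.1 kcal/mol barrier above the separated molecules, in electronic energy at B3LYP-D3(BJ)/def2-TZVP//B3LYP-D3(BJ)/def2-SVP in the gas phase. Next comes a different functional on the same basis set, with a 12.2 kcal/mol barrier above the separated molecules, in electronic energy at PBE0-D3(BJ)/def2-SVP//B3LYP-D3(BJ)/def2-SVP in the gas phase. The last two levels differ in both functional and basis set. One of them gives a 16.6 kcal/mol barrier above the separated molecules, in electronic energy at M06-2X/6-311+G(d,p)//B3LYP-D3(BJ)/def2-SVP in the gas phase. The other gives a 17.3 kcal/mol barrier above the separated molecules, in electronic energy at ωB97X-D/6-311+G(d,p)//B3LYP-D3(BJ)/def2-SVP in the gas phase.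

What about the whole step, from the two molecules to the product? The geometry's own level has a reaction energy of -48.7 kcal/mol between the separate, relaxed molecules of the two sides, in electronic energy at B3LYP-D3(BJ)/def2-SVP in the gas phase. The two changes of basis set bring a reaction energy of -51.6 kcal/mol between the separate, relaxed molecules of the two sides, in electronic energy at B3LYP-D3(BJ)/6-31G(d)//B3LYP-D3(BJ)/def2-SVP in the gas phase, and a reaction energy of -42.3 kcal/mol between the separate, relaxed molecules of the two sides, in electronic energy at B3LYP-D3(BJ)/def2-TZVP//B3LYP-D3(BJ)/def2-SVP in the gas phase. The next functional brings a reaction energy of -57.5 kcal/mol between the separate, relaxed molecules of the two sides, in electronic energy at PBE0-D3(BJ)/def2-SVP//B3LYP-D3(BJ)/def2-SVP in the gas phase. The final pair consists of a reaction energy of -48.2 kcal/mol between the separate, relaxed molecules of the two sides, in electronic energy at M06-2X/6-311+G(d,p)//B3LYP-D3(BJ)/def2-SVP in the gas phase, and a reaction energy of -51.2 kcal/mol between the separate, relaxed molecules of the two sides, in electronic energy at ωB97X-D/6-311+G(d,p)//B3LYP-D3(BJ)/def2-SVP in the gas phase.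

Now return to the barrier and set each level beside the geometry's own, in the same order. Starting with the basis sets, going from B3LYP-D3(BJ)/def2-SVP to B3LYP-D3(BJ)/6-31G(d)//B3LYP-D3(BJ)/def2-SVP, in electronic energy in the gas phase, lowers the barrier, counted from the separated molecules, by 1.9 kcal/mol. Likewise, going from B3LYP-D3(BJ)/def2-SVP to B3LYP-D3(BJ)/def2-TZVP//B3LYP-D3(BJ)/def2-SVP, in electronic energy in the gas phase, raises the barrier, counted from the separated molecules, by 3.1 kcal/mol. Turning to the functional on the same basis set, going from B3LYP-D3(BJ)/def2-SVP to PBE0-D3(BJ)/def2-SVP//B3LYP-D3(BJ)/def2-SVP, in electronic energy in the gas phase, moves the barrier, counted from the separated molecules, by 0.8 kcal/mol: the two values count as about the same. For the third question, two levels remain, and going from B3LYP-D3(BJ)/def2-SVP to M06-2X/6-311+G(d,p)//B3LYP-D3(BJ)/def2-SVP, in electronic energy in the gas phase, raises the barrier, counted from the separated molecules, by 3.6 kcal/mol. Finally, going from B3LYP-D3(BJ)/def2-SVP to ωB97X-D/6-311+G(d,p)//B3LYP-D3(BJ)/def2-SVP, in electronic energy in the gas phase, raises the barrier, counted from the separated molecules, by 4.3 kcal/mol.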